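`C/[N:7]=[CH:8]/[C:3](C1CC1)=[N+:9]=[N-:5]`

Two groups sit on the reacting chain of this molecule, a methyl group on N7 and a cyclopropyl group on C3, as the drawn reaction shows: `C/[N:7]=[CH:8]/[C:3](C1CC1)=[N+:9]=[N-:5]>>C[n:7]1[cH:8][c:3](C2CC2)[n:9][n:5]1`. Between them lies C8, which carries only a hydrogen and is joined to N7 by a double bond and to C3 by a single bond. So one molecule holds an imine, made up of N7 and C8, and a diazo group, made up of C3, N9 and N5, and the two are linked through C8-C3. As drawn, N9 bears a formal plus charge and N5, at the end of the chain, a formal minus charge. N9 and N5 carry no hydrogen and no group. Counting along the chain gives five atoms in a row, N7, C8, C3, N9 and N5, and both ends of that row are nitrogens.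

Now the right-hand side. The product `C[n:7]1[cH:8][c:3](C2CC2)[n:9][n:5]1` is a triazole, a five-membered ring of three nitrogens and two carbons, with the methyl group still on one nitrogen and the cyclopropyl group still on one carbon. The ring is closed by N7-N5, the one new bond in the drawing. No bond is drawn as breaking, and no atom is gained or lost, so the product is a ring isomer of the starting material. N7-C8 and C3-N9 drop to single bonds and C8-C3 rises to a double bond. N7 keeps its methyl group, so in the product it has three single bonds, to the methyl carbon, to C8 and to N5. The formal charges of the diazo group are gone from the drawing, and the hydrogen stays on C8.

No structure was relaxed in a solvent: each number there rests on single points at the gas-phase geometries and is set against the gas phase; energies are electronic, at B3LYP-D3(BJ)/def2-SVP, the barrier counted from the minimum at the reactant end of the path; 0.5 kcal/mol or less counts as about the same. The calculation gives the closure of N7 onto N5 a barrier of 7.7 kcal/mol in the gas phase. Acetonitrile raises the barrier by 0.3 kcal/mol in the conductor-like model and lowers it by 0.3 kcal/mol in SMD: both count as about the same as in the gas phase. Toluene raises the barrier by 0.2 kcal/mol in the conductor-like model and lowers it by 0.4 kcal/mol in SMD: both count as about the same as in the gas phase. Acetonitrile and toluene leave the barrier about where the other does, 0.1 kcal/mol apart, both in the conductor-like model. Charges are IAO charges. The labelled atoms are the five chain atoms as drawn, N7, C8, C3, N9 and N5: at them N7-N5 forms, C8-C3 rises to a double bond, N7-C8 and C3-N9 drop to single bonds, and N9-N5, between the two end nitrogens of the diazo group, changes as well. The labelled atoms bear 0.25 e less charge, whatever its sign, at the transition state than at the reactant end of the path. Of every 100 steps computed alike whose labelled atoms bear over 0.10 e less charge, signs aside, at the transition state, acetonitrile in the conductor-like model lowers the barrier in 30, leaves it about the same in 35 and raises it in 35: this step is one of the 35 with about the same barrier; in SMD acetonitrile leaves this step's barrier about the same.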